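`CS(=O)(=O)[N:1]=[N+:5]=[N-:4].c1cc([C:7]#[CH:6])ccn1>>CS(=O)(=O)[n:1]1[n:5][n:4][c:7](-c2ccncc2)[cH:6]1`

`CC[N:1]=[N+:5]=[N-:4].c1cc([C:7]#[CH:6])ccn1>>CC[n:1]1[n:5][n:4][c:7](-c2ccncc2)[cH:6]1`

As drawn, from left to right, either reaction is a 1,3-dipolar cycloaddition of an azide to an alkyne.

The methylsulfonyl member and the ethyl member share one alkyne partner and one chain of three azide nitrogens. The alkyne partner is a pyridine ring with an ethynyl group at the ring carbon opposite the ring nitrogen: C7 is the alkyne carbon bonded to the ring, and C6 is the alkyne carbon that carries hydrogen. The azide chain runs N1, N5, N4, with the formal positive charge on the middle atom N5 and the formal negative charge on the outer atom N4. In both members two bonds form, N1-C6 and N4-C7, and no bond breaks. These new bonds join the two ends of the azide chain to the two alkyne carbons. The one group that differs stands directly on N1, an atom that gains a bond. In the methylsulfonyl member, N1 is bonded to the sulfur of the methylsulfonyl group, and that sulfur carries two oxygens and a methyl group. In the ethyl member, N1 is bonded to the methylene carbon of the ethyl group. Each product is a triazole, a ring of five atoms in the order N1, N5, N4, C7, C6. The pyridine ring stands on C7, hydrogen on C6, and the methylsulfonyl or ethyl group on N1.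

The numbers compared are electronic energies in the gas phase; no structure is optimised anew for either level: the geometries are those of B3LYP-D3(BJ)/def2-SVP; both members' barriers are counted from the separated molecules; two barriers that lie 1.0 kcal/mol or less apart count as too close to call.

For the methylsulfonyl member the barrier at B3LYP-D3(BJ)/def2-SVP is 14.6 kcal/mol, for the ethyl member it is 13.9 kcal/mol: the two lie 0.7 kcal/mol apart, too close to call.

At ωB97M-V/def2-TZVP one finds a barrier of 20.4 kcal/mol for the methylsulfonyl member and of 19.2 kcal/mol for the ethyl member: the two lie 1.2 kcal/mol apart, and the ethyl member has the lower barrier.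

With the change of level the methylsulfonyl member's barrier moves by +5.8 kcal/mol and the ethyl member's by +5.3 kcal/mol; the gap between the two, counted as the ethyl member's barrier less the methylsulfonyl member's, changes from -0.7 kcal/mol to -1.2 kcal/mol, by 0.5 kcal/mol.

Taking the counted pairs of the class together, 510 pairs of 385 reactions, a barrier's move has a median size of 6.0 kcal/mol, a gap's move one of 0.3 kcal/mol, and eight of ten gaps move by no more than 0.7 kcal/mol; of the 267 pairs whose gap is called at B3LYP-D3(BJ)/def2-SVP, the order at ωB97M-V/def2-TZVP is the same in 231, the reverse in 1 and too close to call in 35; this pair is one of those counted.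

With a further pair of the class in view, carry the gap over from B3LYP-D3(BJ)/def2-SVP to ωB97M-V/def2-TZVP unchanged and allow 0.7 kcal/mol, which covers eight cases of ten; the barriers themselves move at least twice as far: 6.0 kcal/mol in the median against 0.3 kcal/mol; none of these numbers says how accurate either level is.

Here the gap moves by 0.5 kcal/mol, which is within the allowance of 0.7 kcal/mol; too close to call at B3LYP-D3(BJ)/def2-SVP, the pair's order is called at ωB97M-V/def2-TZVP: the ethyl member has the lower barrier.

How often such an estimate holds was counted on some computed cases of the class; for further cases it may hold less often.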